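`FC(F)(F)[C:9]1=[N:3][C@@H:6](Oc2ccccc2)[CH2:2]1`

A trifluoromethyl group sits on C9 and a phenoxy group on C6 in the reaction `FC(F)(F)[C:9]1=[N:3][C@@H:6](Oc2ccccc2)[CH2:2]1>>FC(F)(F)[C:9](/[N:3]=[CH:6]\Oc1ccccc1)=[CH2:2]`. C6 also carries one hydrogen and is drawn as a stereocentre, with the oxygen of the phenoxy group bonded straight to it. C2, the ring atom between C6 and C9, is a plain methylene with two hydrogens and no group on it. N3, the other neighbour of both C6 and C9, carries no group either. The carbon of the trifluoromethyl group is bonded straight to C9, and its three fluorines stand one atom out from the ring. The starting molecule is a ring of four atoms, three carbons and one nitrogen, holding one carbon-nitrogen double bond. The ring double bond runs from C9 to N3, and the ring bond opposite it joins C2 to C6. In the reaction the ring opens: C2-C6 breaks, C2-C9 rises to a double bond, N3-C6 rises to a double bond, and C9-N3 drops to a single bond. The product is an open chain in which N3 stands between two double bonds, C2 is now a methylene end on C9, and C6 is no longer a stereocentre.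

A card (a summary in numbers, counted over reactions of one class) of this reaction's class rests on 40 reactions that we have computed ourselves; each is, as drawn, a four-electron ring opening of a 1-azetine; all of them start from a 1-azetine with a trifluoromethyl group at position 2 and a group at position 4; of each the card counts the path that forms the new carbon-nitrogen double bond in the (Z) form. A barrier counts from the minimum at the reactant end of the path; all energies are electronic, at ωB97M-V/def2-TZVP//B3LYP-D3(BJ)/def2-SVP in the gas phase. Half of the card's barriers lie under 39.2 kcal/mol, half over it; the middle eight tenths reach from 36.0 kcal/mol to 41.2 kcal/mol. As an estimate for a member left out, the median of the others has a mean absolute error of 1.6 kcal/mol; for 72% of the members it lies within two kcal/mol. For this reaction, left out of the count, the card says 39.2 kcal/mol. The calculation on this reaction itself puts the barrier at 39.6 kcal/mol. Held against the range that eight in ten of the card's barriers fill, this barrier lies inside it. By 0.4 kcal/mol the estimate is too low: a miss smaller than the card's mean error, 1.6 kcal/mol. At the saddle point, for C2-C6 eight of ten of the card's reactions have 2.13 Å to 2.16 Å, the card estimates 2.15 Å, and the calculation gives 2.15 Å.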